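`CO[C:8]([CH:9]=[CH2:1])=[CH2:7].C/[N:4]=[CH:6]/C1CC1`

One group changes, and it sits on C8: methoxy in `C=CC(=C)OC`, bromo in `C=CC(=C)Br`. The other molecule, `C/N=C/C1CC1`, stays the same. I write out the methoxy reaction: `CO[C:8]([CH:9]=[CH2:1])=[CH2:7].C/[N:4]=[CH:6]/C1CC1>>CO[C:8]1=[CH:9][CH2:1][N:4](C)[C@H:6](C2CC2)[CH2:7]1`. The bromo reaction has the same labels. I read off the bonds. C7-C6 forms and C1-N4 forms, closing a ring of six atoms. C8-C9 rises to a double bond. C7-C8 and C9-C1 each drop to a single bond, and C6-N4 drops to a single bond too. C8 itself gains no new bond. It stands next to C7, which gains one, and two bonds away from C1, which gains the other.

That gives me my questions. What does the swap on C8 do to the barrier? What happens at C7, right beside the group? What happens at N4, at the other end of the new ring?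

I fix the terms: the level is ωB97M-V/def2-TZVP//B3LYP-D3(BJ)/def2-SVP in the gas phase, the energies are given in electronic energy and a barrier is counted from the separated molecules, unless something else is named. The members are compared by their endo transition states, and the exo ones are left out. Now the barrier. Going from the bromo member to the methoxy member raises the barrier in electronic energy above the separated molecules at ωB97M-V/def2-TZVP//B3LYP-D3(BJ)/def2-SVP in the gas phase by 2.3 kcal/mol, from 25.4 kcal/mol to 27.7 kcal/mol.

On to the transition states, and I fix the terms there too: charges are IAO charges and bond orders are Wiberg bond orders in the IAO basis, at B3LYP-D3(BJ)/def2-SVP. Where do they stand on the path? Here the transition state is central in both members. The bonds to ask about now are C7-C6 and C1-N4. For the methoxy case I commit to the calculated answer: at the transition state of the methoxy member, C1-N4 and C7-C6 are about equally far along. How evenly do the bonds change in each member? In the calculation, the synchronicity at the transition state of the bromo member, 0.75, is smaller than that at the transition state of the methoxy member, 0.95. Then the broader progress and the carbons that receive and carry the new bonds: the two members are about the same in the mean share of their change in bond order that the two forming bonds have made, the charge on C1 and the charge on C6, all at the transition state.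

Now the atom beside the group. At C7, the charge on C7 at the transition state of the methoxy member, -0.38 e, is more negative than that at the transition state of the bromo member, -0.35 e. Then I cross to the other end of the new ring. At N4, the charge on N4 at the transition state of the methoxy member, -0.27 e, is more negative than that at the transition state of the bromo member, -0.22 e.

Where does the step end? For the two products, the reaction energy in electronic energy between the separate, relaxed molecules of the two sides at ωB97M-V/def2-TZVP//B3LYP-D3(BJ)/def2-SVP in the gas phase for the bromo member, -34.5 kcal/mol, is lower than that for the methoxy member, -33.0 kcal/mol. I set a second pair of barriers beside the first: the barrier in electronic energy above the separated molecules at B3LYP-D3(BJ)/def2-SVP in the gas phase for the methoxy member, 21.6 kcal/mol, is higher than that for the bromo member, 19.4 kcal/mol.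

Does the charge on N4 go along with the barrier here?

In this pair the lower barrier in electronic energy above the separated molecules at ωB97M-V/def2-TZVP//B3LYP-D3(BJ)/def2-SVP in the gas phase goes with the less negative charge on N4 at the transition state.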